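Begin with the bonds that have to be made and broken in `C[C:8](C)=[S+:2][O-:3].CC(C)(C)[C:1]#[C:5]C>>CC(C)(C)[C:1]1=[C:5](C)[O:3][S:2][C:8]1(C)C`. C8-C1 forms and O3-C5 forms. C8-S2 drops to a single bond, and C1-C5 goes from triple to double as drawn. S2-O3 is drawn single on both sides, and no bond in the drawing breaks outright. The new ring of the product holds five atoms: C1, C5, O3, S2 and C8. The tert-butyl group stands on C1, a methyl group on C5 and two methyl groups on C8.

The step drawn here, read from left to right, is a 1,3-dipolar cycloaddition of a sulfine (a thiocarbonyl oxide) to an alkyne.

A sceptic asks what stands behind any single barrier. Which structures were optimised, and at what level? The saddle point and the minima on both sides were optimised at B3LYP-D3(BJ)/def2-SVP, and every other level is a single point on those geometries. At that saddle point the reacting atoms form a ring of five atoms. Two questions stay open. How high is the barrier at each level? And how far does each level stand from the geometry's own?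

Energies are given in electronic energy at B3LYP-D3(BJ)/def2-SVP in the gas phase, unless something else is named, and a barrier is counted from the complex of the two partners. The geometry's own level is the place to begin, and it gives the step a 27.0 kcal/mol barrier in electronic energy above the complex of the two partners at B3LYP-D3(BJ)/def2-SVP in the gas phase. What happens with the dispersion term left out? The same structures carry a 31.8 kcal/mol barrier in electronic energy above the complex of the two partners at B3LYP/def2-SVP//B3LYP-D3(BJ)/def2-SVP in the gas phase. Change the basis set, and the step shows a 30.9 kcal/mol barrier in electronic energy above the complex of the two partners at B3LYP/6-31G(d)//B3LYP-D3(BJ)/def2-SVP in the gas phase. With the dispersion term in place again, the calculation arrives at a 26.2 kcal/mol barrier in electronic energy above the complex of the two partners at B3LYP-D3(BJ)/6-31G(d)//B3LYP-D3(BJ)/def2-SVP in the gas phase. Two levels remain, both with another functional. One of them assigns the step a 32.3 kcal/mol barrier in electronic energy above the complex of the two partners at ωB97X-D/6-311+G(d,p)//B3LYP-D3(BJ)/def2-SVP in the gas phase. The other assigns it a 37.0 kcal/mol barrier in electronic energy above the complex of the two partners at ωB97X-D/def2-TZVP//B3LYP-D3(BJ)/def2-SVP in the gas phase.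

Now the reaction energies, in the same order of levels. The geometry's own level gives a -39.1 kcal/mol reaction energy in electronic energy between the minima at the two ends of the path at B3LYP-D3(BJ)/def2-SVP in the gas phase. Next stand a -33.7 kcal/mol reaction energy in electronic energy between the minima at the two ends of the path at B3LYP/def2-SVP//B3LYP-D3(BJ)/def2-SVP in the gas phase and a -33.1 kcal/mol reaction energy in electronic energy between the minima at the two ends of the path at B3LYP/6-31G(d)//B3LYP-D3(BJ)/def2-SVP in the gas phase. Then come a -38.5 kcal/mol reaction energy in electronic energy between the minima at the two ends of the path at B3LYP-D3(BJ)/6-31G(d)//B3LYP-D3(BJ)/def2-SVP in the gas phase and a -38.7 kcal/mol reaction energy in electronic energy between the minima at the two ends of the path at ωB97X-D/6-311+G(d,p)//B3LYP-D3(BJ)/def2-SVP in the gas phase. The series closes with a -29.7 kcal/mol reaction energy in electronic energy between the minima at the two ends of the path at ωB97X-D/def2-TZVP//B3LYP-D3(BJ)/def2-SVP in the gas phase.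

What remains is the second question, how far each barrier stands from the geometry's own level, taken once more in the same order. The dispersion term has a number of its own: at B3LYP-D3(BJ)/def2-SVP, in electronic energy, the D3(BJ) dispersion term lowers the barrier, counted from the complex of the two partners, by 4.7 kcal/mol. For the change of basis set, set against B3LYP-D3(BJ)/def2-SVP, B3LYP/6-31G(d)//B3LYP-D3(BJ)/def2-SVP raises the barrier, counted from the complex of the two partners, by 3.9 kcal/mol, both in electronic energy in the gas phase (this shift includes the effect of dropping the dispersion correction). With the dispersion term in place again, set against B3LYP-D3(BJ)/def2-SVP, B3LYP-D3(BJ)/6-31G(d)//B3LYP-D3(BJ)/def2-SVP moves the barrier, counted from the complex of the two partners, by 0.9 kcal/mol, which counts as about the same, both in electronic energy in the gas phase. For the next level, set against B3LYP-D3(BJ)/def2-SVP, ωB97X-D/6-311+G(d,p)//B3LYP-D3(BJ)/def2-SVP raises the barrier, counted from the complex of the two partners, by 5.2 kcal/mol, both in electronic energy in the gas phase. And for the last, set against B3LYP-D3(BJ)/def2-SVP, ωB97X-D/def2-TZVP//B3LYP-D3(BJ)/def2-SVP raises the barrier, counted from the complex of the two partners, by 9.9 kcal/mol, both in electronic energy in the gas phase.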